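`[CH:4]#[N+:7][S-:6].CCO[CH:5]=[C:2](C)C>>CCO[C@H:5]1[CH:4]=[N:7][S:6][C:2]1(C)C`

`FC(F)[C:4]#[N+:7][S-:6].CCO[CH:5]=[C:2](C)C>>CCO[C@@H:5]1[C:4](C(F)F)=[N:7][S:6][C:2]1(C)C`

As drawn, from left to right, either reaction is a 1,3-dipolar cycloaddition of a nitrile sulfide to an alkene.

The alkene is the same in both reactions: an ethyl enol ether in which C5 carries an ethoxy group and one hydrogen, and C2 carries two methyl groups. The nitrile sulfide also has the same core in both, a chain of C4, N7 and S6 with a formal positive charge on N7 and a formal negative charge on S6. The bond changes are shared as well. In the hydrogen member and in the difluoromethyl member alike, C4-C5 forms and S6-C2 forms, while C5-C2 drops to a single bond. C4-N7 is drawn triple in the nitrile sulfide and double in the product. The drawing shows no bond that breaks. The one group that differs stands on C4: the hydrogen member has a hydrogen atom there, and the difluoromethyl member has a difluoromethyl group, attached through its carbon. This position is directly on a reacting atom, one end of the new bond C4-C5. Each product is an uncharged five-membered ring of three carbons, one nitrogen and one sulfur. The ring runs through S6, N7, C4, C5 and C2, with the ethoxy group on C5 and the two methyl groups on C2.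

Both members' barriers are counted from the separated molecules; one set of geometries, from B3LYP-D3(BJ)/def2-SVP, serves both levels; at 1.0 kcal/mol or less a gap counts as too close to call; the numbers compared are electronic energies in the gas phase. The hydrogen member comes to a barrier of 17.8 kcal/mol at B3LYP/def2-SVP, the difluoromethyl member to one of 12.6 kcal/mol: the two lie 5.2 kcal/mol apart, and the difluoromethyl member has the lower barrier. At B3LYP-D3(BJ)/def2-SVP one finds a barrier of 9.9 kcal/mol for the hydrogen member and of 2.9 kcal/mol for the difluoromethyl member; between the two lies a gap of 7.0 kcal/mol, the difluoromethyl member being the lower. Set against B3LYP/def2-SVP, B3LYP-D3(BJ)/def2-SVP moves the hydrogen member's barrier by -7.9 kcal/mol and the difluoromethyl member's by -9.7 kcal/mol; the gap, the difluoromethyl member's barrier less the hydrogen member's, goes from -5.2 kcal/mol to -7.0 kcal/mol: a move of 1.8 kcal/mol. Over 522 counted pairs, made of 364 reactions of this class, a single barrier moves by a median of 9.3 kcal/mol, the gap of a pair by a median of 0.6 kcal/mol, signs left aside; eight of ten gaps stay within 1.8 kcal/mol; where the gap is called at B3LYP/def2-SVP, in 317 pairs, the order holds at B3LYP-D3(BJ)/def2-SVP in 227, turns in 8 and is too close to call in 82; this pair is one of those counted. Turning to a further pair of the class, the gap at B3LYP/def2-SVP carries over to B3LYP-D3(BJ)/def2-SVP as it is, within 1.8 kcal/mol in eight cases of ten; a single barrier is another matter: its median move, 9.3 kcal/mol, is at least twice the gap's, 0.6 kcal/mol; what is counted is what the change of level does to a pair's gap, not the error of either level. The gap of this pair moves by 1.8 kcal/mol, which lies within the 1.8 kcal/mol that covers eight cases of ten; and the order stands: the lower barrier is the difluoromethyl member's at B3LYP/def2-SVP and at B3LYP-D3(BJ)/def2-SVP.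

How often such an estimate holds was counted on some computed cases of the class; for further cases it may hold less often.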